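Problem. Acetaldehyde `CC=O` and the enamine `CC(C)=CN` combine to the oxetane `CC1OC(N)C1(C)C`, written with labels as `C[CH:5]=[O:4].C[C:3](C)=[CH:9]N>>C[CH:5]1[O:4][CH:9](N)[C:3]1(C)C`. How high is the barrier, and what are the lengths of C3-C5 and C9-O4 at the transition state?

The energies are electronic energies at B3LYP-D3/TZVP in the gas phase, each side as the set optimised it, each molecule on its own: the energies and the saddle point come from the RGD1 data set, which assigned the saddle point to this reaction with a trained classifier and reports no path followed from it at a DFT level. Ours are the bond orders (Wiberg, IAO basis) and the IAO charges, at B3LYP-D3(BJ)/def2-SVP on the set's geometries.

Which bonds change? In the reactants C3 and C9 share a double bond, and so do C5 and O4. In the product all four atoms sit in one ring joined by single bonds. C3-C5 forms and C9-O4 forms, while C3-C9 drops to a single bond and C5-O4 drops to a single bond. At the saddle point the reacting atoms form a ring of four atoms.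

What would the structures alone suggest? The forecaster reasoned that the nitrogen lone pair pushes electron density onto C3, and that C5 is the electrophilic end of the aldehyde. It reasoned that C3 would attack C5, and that O4 would close onto a C9 made iminium-like. C3-C5 was therefore expected to be clearly forming at the saddle point, with C9-O4 expected to be much the longer contact. The forecaster thought the two methyl groups on C3 would stretch the C3-C5 distance somewhat. For the barrier, the forecaster argued that the amino group should help, and that the four-membered ring and unsolvated charge separation should cost energy.

How far apart are the atoms? The optimised saddle point has 1.74 Å for C3-C5 and 2.34 Å for C9-O4 at the transition state. On the carbon-carbon contact, the forecast of 2.05 Å for C3-C5 was 0.31 Å too long. The forecast of 2.45 Å for C9-O4 was 0.11 Å too long, which counts as a hit.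

How much bonding goes with these lengths? The bond order of C3-C5 at the transition state, 0.67, is larger than that of C9-O4, 0.18. In shares of the whole change, C3-C5 stands at 70% of its change in bond order at the transition state, and C9-O4 stands at 20% of its change in bond order.

How high is the saddle point? The calculation gives a barrier of 32.8 kcal/mol above the separate reactants. As to this height, the blind forecast of 26.0 kcal/mol for the barrier was 6.8 kcal/mol too low.

What does the product side look like? Ring closure comes with a reaction energy that comes to -5.6 kcal/mol. The way back has a reverse barrier of 38.4 kcal/mol above the product.

The answer: a barrier of 32.8 kcal/mol above the separate reactants at B3LYP-D3/TZVP; C3-C5 at 1.74 Å and C9-O4 at 2.34 Å at the transition state.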